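`CC(=O)[N-:4]/[N+:2](C)=[N:1]/C.C[Se][CH:6]=[CH2:9]>>C[Se][C@@H:6]1[N:4](C(C)=O)[N:2](C)[N:1](C)[CH2:9]1`

`CC(=O)[N-:4]/[N+:2](C)=[N:1]/C.C1CC1[CH:6]=[CH2:9]>>CC(=O)[N:4]1[N:2](C)[N:1](C)[CH2:9][C@@H:6]1C1CC1`

The pair shown is made of two reactions of a single class: each time, from left to right as drawn, a 1,3-dipolar cycloaddition of an azimine to an alkene.

Same in both reactions: the azimine on the left-hand side, a chain N1, N2, N4 with a double bond N1-N2, a positive charge on N2 and a negative charge on N4. N1 and N2 each carry a methyl group, and N4 carries an acetyl group. Its partner each time is an alkene with the double bond C9-C6, C9 being the methylene end. The right-hand side of each reaction is one molecule, a five-membered ring of N1, N2, N4, C6 and C9, with no formal charges. Two bonds are new there: N1-C9 and N4-C6. No bond is gone outright. N1-N2 drops to a single bond, and so does C9-C6. The one group that is changed is the group on C6. The methylseleno member has a methylseleno group there, with selenium bonded to C6; the cyclopropyl member has a cyclopropyl group, joined to C6 through a ring carbon. On the left-hand side that group is on an alkene carbon; on the right-hand side it is on a ring carbon bonded to N4 and C9. Either way it stands on an atom whose bonds change.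

The level B3LYP-D3(BJ)/def2-SVP and the gas phase are common to the four reaction energies; reactants and products keep the structures optimised at B3LYP-D3(BJ)/def2-SVP, where their harmonic frequencies are computed as well; a difference of 1.0 kcal/mol or less is too close to call; above that, the lower reaction energy is the more negative or less positive one; either member's reaction energy is a difference between the separate, relaxed molecules of the two sides: right-hand side less left-hand side; free energy is meant at 298.15 K, with each molecule as an ideal gas at 1 atm; a product that is one molecule has less free motion than the two reactants had, and only the free energy counts that loss of entropy. Taken in electronic energy, the reaction energy is -44.7 kcal/mol in the methylseleno member's case and -51.8 kcal/mol in the cyclopropyl member's: a difference of 7.1 kcal/mol, and the cyclopropyl member lies lower. In free energy, -25.7 kcal/mol is computed as the reaction energy of the methylseleno member, -32.3 kcal/mol as that of the cyclopropyl member; the two differ by 6.6 kcal/mol, with the cyclopropyl member the lower. The cyclopropyl member's reaction energy less the methylseleno member's equals the energy of an exchange on paper, in which the cyclopropyl member's reaction runs forwards and the methylseleno member's backwards. The methylseleno member's reaction energy shifts by +19.0 kcal/mol between electronic energy and free energy; the cyclopropyl member's shifts by +19.5 kcal/mol: the difference goes from -7.1 kcal/mol to -6.6 kcal/mol, a change of 0.5 kcal/mol. Within the class (300 counted pairs from 222 reactions), a pair's difference changes by a median of 0.6 kcal/mol, against 19.1 kcal/mol for a reaction energy alone, both as sizes; in eight pairs out of ten the change is 1.0 kcal/mol or less; ranking is possible in electronic energy for 235 pairs: in free energy the ranking comes out the same in 219, opposite in none, too close to call in 16; the pairs counted for the class include this pair. In the case of one more pair from this class, take the difference as it stands in electronic energy and use that value in free energy: eight pairs out of ten stay within 1.0 kcal/mol; of the 235 ranked pairs the ranking survives in 219; a difference changes by 0.6 kcal/mol in the median, a reaction energy on its own shifts by 19.1 kcal/mol: at least twice as much; whether the harmonic treatment is right in itself, these counts do not say. The rule, applied to this pair, misses by 0.5 kcal/mol, within the 1.0 kcal/mol allowed; and the cyclopropyl member keeps the lower reaction energy from electronic energy to free energy.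

How often such an estimate holds was counted on some computed cases of the class; for further cases it may hold less often.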